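The groups flanking the turning bond come first, and two drawings supply them: `C1(=N\C)/C(Br)=C(O)[c:7]2[c:6]([n:1]ccc2C1=O)-[c:5]1[cH:2]ccc[c:4]1[N+:3]([O-])=O`, molecule A, a pyridine ring fused to a carbocycle that holds bromine, a hydroxyl group, a ketone and a methylimine, and `c1cccc(C[O:8][c:9]2[c:13]([cH:12]ccc2)-[c:16]2[o:14]c3c(CC(O)=O)cccc3c([c:11]2[N+:15]([O-])=O)=O)c1`, molecule B, a benzopyranone with an acetic acid arm and an aryl ring carrying a benzyloxy group. Next to the axis of molecule A, C2 bears a hydrogen, C4 bears a nitro group, N1 is bare and C7 belongs to a fused ring. Next to the axis of molecule B, C9 bears an ether oxygen, C12 bears a hydrogen, C11 bears a nitro group and O14 is bare. Coordinates and energies were computed with a neural network potential, OrbMol v2. Alike at the moving part are the ring sizes, both axes joining two six-membered rings, and the inventory around each axis: a nitro group, a ring carbon carrying hydrogen, and a ring heteroatom with no substituent. In each the step is the passage of two joined aromatic rings through one plane. The difference lies in the distribution. In molecule A the nitro group shares the benzene ring with the hydrogen-bearing carbon, and the pyridine ring offers its nitrogen and the fusion carbon to the other side. In molecule B the nitro group shares the pyranone ring with the ring oxygen, and the benzene ring offers the ether-bearing carbon and the hydrogen-bearing carbon.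

Each top pairs these edges in a definite way, beginning with molecule A. At the saddle point C4 of molecule A faces N1 and C2 faces C7. The twist about C5-C6 of molecule A reads 17° in the transition state, against about 85° before the turn and about 85° after the turn. On the edge where C4 of molecule A faces N1, the closest contact at the transition state is N3···N1 at 2.52 Å. C4-N3 of molecule A turns as well on the way. Barriers start from the starting form, in gas-phase electronic energy. The turn demands a climb of 16.8 kcal/mol to the saddle point for molecule A. Each barrier comes from one starting conformer only. The end minus the start of molecule A comes to 0.1 kcal/mol, and the two count as level. The potential aims to copy ωB97M-V/def2-TZVPD.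

Molecule B brings a different pairing of edges to its top. At the transition state C11 of molecule B faces C12 and O14 faces C9. The twist of one ring against the other of molecule B is about 60° before the turn, 2° at the transition state and about 65° after the turn. Where C11 of molecule B passes C12, N15···H12 closes to 2.12 Å in the transition structure. Where O14 of molecule B passes C9, the nearest approach is O14···O8 at 2.49 Å. C16-C13 of molecule B is 1.48 Å before the turn, 1.49 Å at the saddle point and 1.48 Å after the turn. The angle C11-C16-C13 of molecule B goes from 124° before the turn to 129° at the saddle and to 125° after the turn. The passage takes a climb of 9.7 kcal/mol to the saddle point for molecule B. The second minimum of molecule B sits 1.1 kcal/mol above the first. From that minimum the path has a return barrier of molecule B of 8.6 kcal/mol.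

Molecule A has the higher barrier, 7.1 kcal/mol above that of molecule B. At the two tops the nitro-bearing edge meets different partners, the ring nitrogen in molecule A and a ring carbon carrying hydrogen in molecule B. These molecules differ in more than the groups beside the axis. Those remote parts include the bromine and methylimine groups of molecule A and the acetic acid arm and benzyl group of molecule B. Each molecule has a single computed transition state here, and others may exist.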